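Which bonds have to be made and broken, by atom label, in the step `C[C:3]([CH3:2])=[CH:6][N-:10][N+:7]#[C:5]C(F)(F)F>>C[C:3](=[CH2:2])/[CH:6]=[N:10]\[N:7]=[CH:5]\C(F)(F)F`?

As drawn, from left to right, this step is a [1,6] shift of hydrogen from a methyl group, cis to the dipole on the far carbon of the vinyl group, to the nitrile carbon of an N-vinyl nitrile imine, giving an azine. This shift is one of two rival steps of this nitrile imine, and this calculation does not show it to beat the other, ring closure to a 4H-pyrazole.

H2-C5 forms and H2-C2 breaks, so H2 is bonded to the methyl carbon C2 on the reactant side and to C5 on the product side. Along the chain, the path from C2 to C5 runs through C3, C6, N10 and N7, six atoms counted with both ends. The reactant `C[C:3]([CH3:2])=[CH:6][N-:10][N+:7]#[C:5]C(F)(F)F` has no net charge and is drawn with two formal charges, minus on N10 and plus on N7. Its C5 is the carbon of the triple bond to N7 and also carries the trifluoromethyl group. A second methyl group stands on C3 beside the reacting one. C2-C3 rises to a double bond, C6-N10 rises to a double bond, and C3-C6 drops to a single bond. The triple bond between the nitrogen and carbon of the dipole is drawn as a double bond on the product side. The product `[CH2:2]=[C:3](C)/[CH:6]=[N:10]\[N:7]=[CH:5]\C(F)(F)F` carries no formal charges, and C2 is a terminal methylene group in it. The drawing places C3 and N7 cis across the new double bond C6-N10, and the trifluoromethyl group on C5 trans to N10.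

Everything here is at B3LYP-D3(BJ)/def2-SVP in the gas phase, the geometries and harmonic frequencies too; in this class one molecule becomes another; for both reaction energies the reactant side's energy is taken off the product side's: a difference between the reactant and the product, each at its lowest located minimum; ideal gases, 1 atm for each species, 298.15 K: so the free energies are defined; the entropy term is the step's change of entropy times minus the temperature, and entropy that is lost gives that term a plus sign. This step has an electronic reaction energy of -20.3 kcal/mol; in free energy it stands at -18.9 kcal/mol: a correction of +1.4 kcal/mol. +1.3 kcal/mol is the entropy term by itself: with the count of molecules unchanged, translation carries over and rotation nearly so; what is left of the correction, +0.1 kcal/mol, is zero-point energy and thermal enthalpy. Whatever the class, over 17,607 computed steps in which one molecule becomes another, the largest with 26 non-hydrogen atoms, +0.1 kcal/mol is the median correction, and from -1.6 kcal/mol to +3.1 kcal/mol lie four in five; for a step whose class is not counted, that gives the rule by the count of molecules: the electronic reaction energy as it stands, margin 3.0 kcal/mol. Narrowed to this class (99 counted steps) the median correction is +1.4 kcal/mol and four in five fall between +0.6 kcal/mol and +2.5 kcal/mol; this step's own correction lies inside that range. Knowing the class sharpens the estimate: add 1.4 kcal/mol to the electronic reaction energy of a further step to reach the one in free energy, margin 1.1 kcal/mol, that range's farthest reach from its median, which covers at least four in five of the counted steps; the two margins come from how far the corrections scatter; the error of the level itself is in neither; a class whose margin is over half of its median (1.1 kcal/mol on 1.4 kcal/mol) settles the correction's sign in four cases of five and leaves its size between +0.6 kcal/mol and +2.5 kcal/mol: the sign carries over, the amount does not. Worked on this step, the rule by the count of molecules keeps -20.3 kcal/mol; the calculation has -18.9 kcal/mol; the two lie 1.4 kcal/mol apart, inside the count's margin of 3.0 kcal/mol. The class's rule on this step: -20.3 kcal/mol plus 1.4 kcal/mol gives -18.9 kcal/mol, which is the computed value to the tenth; here the class's rule comes nearer.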